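`CC[N:3]=[N+:6]=[N-:4].COC(OC)[C:8]#[CH:5]`

I start with what sits on the reacting atoms. An ethyl group sits on N3, the end of the azide. N6 stands in the middle of that chain and carries the formal plus charge. N4 stands at the far end and carries the formal minus charge. On the other partner, C5 bears a hydrogen and nothing else. C8 bears the carbon with the two methoxy groups. I write the step down as drawn: `CC[N:3]=[N+:6]=[N-:4].COC(OC)[C:8]#[CH:5]>>CC[n:3]1[n:6][n:4][c:8](C(OC)OC)[cH:5]1`. As drawn, from left to right, this step is a 1,3-dipolar cycloaddition of an azide to an alkyne. I read off the bonds now. N3-C5 forms, and N4-C8 forms. The product ring runs through N3, N6, N4, C8 and C5, so it holds five atoms. The ethyl group stays on N3, and the dimethoxymethyl group stays on C8.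

How high should the climb be? The forecaster reasoned that the dimethoxymethyl group would polarize the alkyne only weakly. It judged that group no strong activator, so the barrier should stay high. And how far down should the step go? The forecaster reasoned that two pi bonds would be traded for two new sigma bonds in a ring that the product gains. It concluded that the reaction should be strongly downhill.

I need a firm convention before I touch a number. The setting, unless another is named: electronic energy, ωB97M-V/def2-TZVP//B3LYP-D3(BJ)/def2-SVP, the gas phase, with a barrier measured from the separated molecules. Bare electronic energy comes first, and the calculation gives the saddle point an 18.3 kcal/mol barrier at ωB97M-V/def2-TZVP//B3LYP-D3(BJ)/def2-SVP in the gas phase, in electronic energy, above the separated molecules. The blind forecast of 25.0 kcal/mol for the barrier in electronic energy above the separated molecules at ωB97M-V/def2-TZVP//B3LYP-D3(BJ)/def2-SVP in the gas phase came out 6.7 kcal/mol too high.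

Now I walk through the kinds of energy, one at a time. Zero-point energy is the vibrational energy that a molecule keeps even in its lowest state. With that term included, I write down a 19.0 kcal/mol barrier at ωB97M-V/def2-TZVP//B3LYP-D3(BJ)/def2-SVP in the gas phase, in electronic energy with zero-point energy, above the separated molecules. Enthalpy is next, and there I have an 18.6 kcal/mol barrier at ωB97M-V/def2-TZVP//B3LYP-D3(BJ)/def2-SVP in the gas phase, in enthalpy, above the separated molecules. Then comes free energy, with a 30.9 kcal/mol barrier at ωB97M-V/def2-TZVP//B3LYP-D3(BJ)/def2-SVP in the gas phase, in free energy (harmonic, 1 atm), above the separated molecules. I turn to the treatment of the low modes and note a 32.0 kcal/mol barrier at ωB97M-V/def2-TZVP//B3LYP-D3(BJ)/def2-SVP in the gas phase, in free energy (low modes after Grimme, 1 atm), above the separated molecules. The standard state is the last switch, and it brings a 29.0 kcal/mol barrier at ωB97M-V/def2-TZVP//B3LYP-D3(BJ)/def2-SVP in the gas phase, in free energy (harmonic, 1 M), above the separated molecules. The same switch with the Grimme treatment brings a 30.1 kcal/mol barrier at ωB97M-V/def2-TZVP//B3LYP-D3(BJ)/def2-SVP in the gas phase, in free energy (low modes after Grimme, 1 M), above the separated molecules.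

Next question: where does the count start? The two partners also form a complex, and that is a zero of its own. From that complex, the calculation has a 21.6 kcal/mol barrier at ωB97M-V/def2-TZVP//B3LYP-D3(BJ)/def2-SVP in the gas phase, in electronic energy, above the complex of the two partners. The Grimme treatment on that same zero comes to a 23.5 kcal/mol barrier at ωB97M-V/def2-TZVP//B3LYP-D3(BJ)/def2-SVP in the gas phase, in free energy (low modes after Grimme, 1 atm), above the complex of the two partners. I want the distance between the two zeros as well, and I take it at the geometry level. Counted from the complex of the two partners the barrier in electronic energy at B3LYP-D3(BJ)/def2-SVP in the gas phase is 4.7 kcal/mol higher than counted from the separated molecules. The depth of the complex is no sharp number here: in a double-zeta basis close partners borrow each other's basis functions, and that lowers both the complex and the transition state by a few kcal/mol against the separated molecules.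

That settles the barrier, so I go on to where the step leads. The path ends with a -72.9 kcal/mol reaction energy at ωB97M-V/def2-TZVP//B3LYP-D3(BJ)/def2-SVP in the gas phase, in electronic energy, between the minima at the two ends of the path. The separated species give a -77.9 kcal/mol reaction energy at ωB97M-V/def2-TZVP//B3LYP-D3(BJ)/def2-SVP in the gas phase, in electronic energy, between the separate, relaxed molecules of the two sides. The blind forecast of -63.0 kcal/mol for the reaction energy in electronic energy between the separate, relaxed molecules of the two sides at ωB97M-V/def2-TZVP//B3LYP-D3(BJ)/def2-SVP in the gas phase came out 14.9 kcal/mol too high.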